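The bonds to be made in `CC(C)(C)[C:7]#[N+:9][N-:8]C.[CH:6]#[CH:3]>>CC(C)(C)[c:7]1[n:9][n:8](C)[cH:3][cH:6]1` are C7-C6 and N8-C3, and no bond on either side is broken outright. The step drawn here, read from left to right, is a 1,3-dipolar cycloaddition of a nitrile imine to an alkyne. The nitrile imine `C[N-:8][N+:9]#[C:7]C(C)(C)C` is built on a chain of three atoms, C7, N9 and N8. C7 is joined to N9 by a triple bond, N9 carries a formal positive charge, and N8 carries a formal negative charge. A tert-butyl group sits on C7, and its quaternary carbon is the only neighbour of C7 outside the chain. A methyl group sits on N8. N9 bears no group at all: its only neighbours are C7 and N8. The alkyne `[CH:6]#[CH:3]` is ethyne, in which C6 and C3 are joined by a triple bond and each carries one hydrogen and no other group. As drawn, its two ends are identical, and the product is the same whichever end meets C7.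

The two ends of the chain are the atoms that take up the two ends of the alkyne. C7 acquires C6 as a neighbour through the new bond C7-C6, and N8 acquires C3 through the new bond N8-C3. The bond C7-N9, a triple bond in the drawn reactant, appears as a ring bond in the drawn product. The bond C6-C3 makes the same change of drawing, from a triple bond to a ring bond. The product `C[n:8]1[cH:3][cH:6][c:7](C(C)(C)C)[n:9]1` is a pyrazole, a five-membered ring with two adjacent nitrogen atoms and no formal charges. Its ring runs from C7 through N9, N8, C3 and C6 back to C7. The groups stay where they were: the tert-butyl group is on C7 and the methyl group is on N8. C3 and C6 each keep their hydrogen, and N9 still bears no group, standing between C7 and N8 in the ring. C7 now has N9, C6 and the tert-butyl group as neighbours, and N8 has N9, C3 and the methyl group.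

How far a bond has come means the share that it has made of its change in Wiberg bond order between the path's two ends; energies are electronic, at B3LYP-D3(BJ)/def2-SVP, in the gas phase, counted from the complex of the two partners. 10.2 kcal/mol up to the saddle point, -106.5 kcal/mol from end to end of the path. At the saddle point C7-C6 measures 2.38 Å (bond order 0.21) and N8-C3 measures 2.42 Å (bond order 0.19). On the mean the two forming bonds have come 15% of their way at the saddle point; the 149 steps of its class computed alike show a median of 15%, eight of ten between 13% and 17%: this step lies inside that span. Halved at the median of their reaction energies, -107.9 kcal/mol, these steps show a median of 14% at the saddle points of the more downhill half and of 16% in the other half: in this class the two halves do not part clearly; this step is of the less downhill half. Three classes computed alike, in the order of their median reaction energies, each with that median and with the median of how far the bonds have come at its saddle points: this step's class, 149 steps: -107.9 kcal/mol, 15%; a loss of carbon dioxide from a beta-lactone ([2+2] cycloreversion to an alkene), 142 steps: -14.7 kcal/mol, 59%; a retro-hetero-Diels-Alder loss of carbon dioxide from a 3,6-dihydro-2-pyranone to a diene, 409 steps: -0.4 kcal/mol, 53%.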